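`CC[C@@H:7]([CH2:2]C1OCCO1)[O:9][C:1](SC)=[S:6]`

Trust the drawing and nothing else to begin with. C7 carries an ethyl group and the oxygen O9. O9 is joined to C1, and C1 bears a methylthio group and the doubly bonded sulfur S6. Beside C7 stands the methylene carbon C2, which holds H2 and the dioxolane ring. The step as drawn is `CC[C@@H:7]([CH2:2]C1OCCO1)[O:9][C:1](SC)=[S:6]>>CC/[CH:7]=[CH:2]/C1OCCO1.CS[C:1](=[O:9])[SH:6]`.

The step drawn here, read from left to right, is a Chugaev elimination.

H2-S6 forms while H2-C2 and C7-O9 break; C2-C7 rises to a double bond, O9-C1 rises to a double bond, and C1-S6 drops to a single bond. For what comes, by bond order is meant the Wiberg bond order in the IAO basis.

The forecaster reasoned that all three changes are coupled through one ring-shaped saddle, and it expected the path to run in one stage. The forecaster reasoned that positive charge on the secondary center C7 should lower the barrier. It argued that trading a weak carbon-sulfur double bond for a strong carbon-oxygen double bond should keep the climb down. The forecaster expected H2-C2 to lengthen first, since the soft sulfur should need H2 well displaced before H2-S6 is substantially formed. It reasoned that the change should be close to thermoneutral or slightly uphill, and that the bond to sulfur should still be forming at the saddle, so the transition state should be late.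

Now the path, checked point by point. Unless something else is named, barriers are counted from the minimum at the reactant end of the path and given in electronic energy, in the gas phase, at B3LYP-D3(BJ)/def2-SVP.

At the opening of the stretch, how near is S6 to H2, and what of C7-O9? 2% into the stretch of the path in which the bonds change, the electronic energy at B3LYP-D3(BJ)/def2-SVP in the gas phase stands at 13.3 kcal/mol above the minimum at the reactant end of the path; H2-S6 is 2.26 Å long (bond order 0.05), H2-C2 is 1.10 Å long (0.88), C7-O9 is 1.57 Å long (0.80).

Where does the transition state lie? The transition state is reached at 57% of the stretch of the path in which the bonds change. There the reacting atoms form a ring of six atoms.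

How high is the climb? The calculation yields a barrier that comes to 35.5 kcal/mol above the minimum at the reactant end of the path, in electronic energy at ωB97M-V/def2-TZVP//B3LYP-D3(BJ)/def2-SVP in the gas phase. Beside it stands a barrier that comes to 29.6 kcal/mol above the minimum at the reactant end of the path, in electronic energy at B3LYP-D3(BJ)/def2-SVP in the gas phase. The blind forecast of 36.0 kcal/mol for the barrier in electronic energy above the minimum at the reactant end of the path at B3LYP-D3(BJ)/def2-SVP in the gas phase came out 6.4 kcal/mol too high.

And how far along are the bonds at that saddle? The blind forecast that the transition state would be late does not hold: at the transition state the three forming and breaking bonds stand, on average, at 47% of their change in bond order; under 40% counts as early and over 60% as late, so it is central; the per cent of the stretch measures something else, the place on the way. On the count of stages, the blind forecast that the path would run in one stage holds: the path runs in one stage.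

Do the bonds change together or one after the other? Which moves sooner, C7-O9 or H2-C2? Along the path C7-O9 changes before H2-C2. And S6, does it keep pace with C7-O9? Along the path H2-S6 lags behind C7-O9. For the hydrogen, H2-C2 is half changed at 63% of the stretch of the path in which the bonds change; H2-S6 is half changed at 65% of that stretch. As to the pair at H2, the blind forecast that H2-C2 would change before H2-S6 along the path does not hold: along the path H2-C2 and H2-S6 change together.

What is left of H2-C2 and C7-O9 at the close of the stretch? 95% into the stretch of the path in which the bonds change, the electronic energy at B3LYP-D3(BJ)/def2-SVP in the gas phase stands at 16.2 kcal/mol above the minimum at the reactant end of the path; H2-S6 is 1.36 Å long (bond order 0.89), H2-C2 is 1.97 Å long (0.06), C7-O9 is 2.44 Å long (0.03). At 95% of that stretch the path is not yet at its end: the energy there lies 8.9 kcal/mol above the minimum at the product end of the path. The calculation gives a reaction energy of 7.3 kcal/mol between the minima at the two ends of the path, in electronic energy at B3LYP-D3(BJ)/def2-SVP in the gas phase.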